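`CCOC(=O)[C:2]1=[C:5](c2ccccc2)[O:3][C:8](=[O:7])[C:10]1=[O:4]`

Two bonds have to be broken, O3-C8 and C8-C10, and no bond between a new pair of atoms is made. Both belong to the five-membered ring of `CCOC(=O)[C:2]1=[C:5](c2ccccc2)[O:3][C:8](=[O:7])[C:10]1=[O:4]`, which runs through C2, C5, O3, C8 and C10 and carries the ethyl ester group on C2 and the phenyl group on C5. With both bonds gone, C8 leaves the ring with its oxygen O7 as carbon monoxide, `[C-:8]#[O+:7]`. The remaining atoms open into a chain. O3-C5 rises to a double bond, C2-C5 drops to a single bond and C10-C2 rises to a double bond. In the departing fragment, C8-O7 rises to a triple bond. The other product, `CCOC(=O)[C:2](=[C:10]=[O:4])[C:5](=[O:3])c1ccccc1`, is a ketene at C10 with a benzoyl group on C2.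

The saddle point of this step and the minima on both sides were optimised at B3LYP-D3(BJ)/def2-SVP, and every other level below is a single point on those geometries. How high does the saddle point stand above the reactant, what energy separates the two sides of the step, and how far do these numbers differ from one level to the next? The level is B3LYP-D3(BJ)/def2-SVP in the gas phase and the energies are given in electronic energy, unless something else is named; a barrier is counted from the reactant at its lowest located minimum. The calculation gives a barrier of 31.2 kcal/mol in electronic energy above the reactant at its lowest located minimum at B3LYP-D3(BJ)/def2-SVP in the gas phase. The whole step comes with a 22.0 kcal/mol reaction energy in electronic energy between the separate, relaxed molecules of the two sides at B3LYP-D3(BJ)/def2-SVP in the gas phase.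

The next level keeps the basis set and has the dispersion term removed. On those geometries it yields a barrier of 32.1 kcal/mol in electronic energy above the reactant at its lowest located minimum at B3LYP/def2-SVP//B3LYP-D3(BJ)/def2-SVP in the gas phase. How far does that term move the barrier? At B3LYP-D3(BJ)/def2-SVP, in electronic energy, the D3(BJ) dispersion term moves the barrier, counted from the reactant at its lowest located minimum, by 0.9 kcal/mol, which counts as about the same. For the whole step, the same geometries yield an 18.9 kcal/mol reaction energy in electronic energy between the separate, relaxed molecules of the two sides at B3LYP/def2-SVP//B3LYP-D3(BJ)/def2-SVP in the gas phase.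

Next comes a level that differs from that of the geometries in both functional and basis set. What does the saddle point cost with this combination? On those geometries the calculation returns a barrier of 31.5 kcal/mol in electronic energy above the reactant at its lowest located minimum at M06-2X/6-31G(d)//B3LYP-D3(BJ)/def2-SVP in the gas phase. The two sides of the step stand at an 18.2 kcal/mol reaction energy in electronic energy between the separate, relaxed molecules of the two sides at M06-2X/6-31G(d)//B3LYP-D3(BJ)/def2-SVP in the gas phase. Going from B3LYP-D3(BJ)/def2-SVP to M06-2X/6-31G(d)//B3LYP-D3(BJ)/def2-SVP, in electronic energy in the gas phase, moves the barrier, counted from the reactant at its lowest located minimum, by 0.3 kcal/mol, which counts as about the same.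

The last combination retains that functional and changes the basis set. What do the same geometries give with it? The saddle point comes out at a barrier of 29.3 kcal/mol in electronic energy above the reactant at its lowest located minimum at M06-2X/def2-TZVP//B3LYP-D3(BJ)/def2-SVP in the gas phase. For the whole step there is a 12.5 kcal/mol reaction energy in electronic energy between the separate, relaxed molecules of the two sides at M06-2X/def2-TZVP//B3LYP-D3(BJ)/def2-SVP in the gas phase. Going from B3LYP-D3(BJ)/def2-SVP to M06-2X/def2-TZVP//B3LYP-D3(BJ)/def2-SVP, in electronic energy in the gas phase, lowers the barrier, counted from the reactant at its lowest located minimum, by 1.9 kcal/mol.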